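`Fc1cccc([C:3]#[N+:4][O-:5])c1.CCO[C:1]#[CH:7]`

For the step below, what barrier and what reaction energy does each of three levels of theory give?

In the first molecule, C3 carries a phenyl ring with fluorine in the meta position and is triply bonded to N4. N4 bears the formal positive charge and is joined to O5, which bears the formal negative charge. In the second molecule, C1 of the triple bond carries the ethoxy group through its oxygen, and C7 at the other end carries hydrogen. The reaction as drawn is `Fc1cccc([C:3]#[N+:4][O-:5])c1.CCO[C:1]#[CH:7]>>CCO[c:1]1[o:5][n:4][c:3](-c2cccc(F)c2)[cH:7]1`. The step drawn here, read from left to right, is a 1,3-dipolar cycloaddition of a nitrile oxide to an alkyne. Two bonds form, C3-C7 and O5-C1. The product contains a ring of five atoms, O5, N4, C3, C7 and C1, with the ethoxy group on C1 and the fluorinated phenyl ring on C3. At the saddle point the reacting atoms form a ring of five atoms.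

The saddle point and the minima on both sides were optimised at B3LYP-D3(BJ)/def2-SVP in gas phase. The two other levels, B3LYP-D3(BJ)/6-31G(d) and ωB97X-D/def2-TZVP, are single points on those geometries. In which direction does each single point shift the barrier, and by how much? How high is the barrier at each level? Unless the sentence names something else, read every energy as electronic energy at B3LYP-D3(BJ)/def2-SVP in the gas phase and every barrier as measured from the separated molecules.

Take first the single point with a different basis set: with B3LYP-D3(BJ)/def2-SVP as the reference, B3LYP-D3(BJ)/6-31G(d)//B3LYP-D3(BJ)/def2-SVP gives a barrier, counted from the separated molecules, that is 2.1 kcal/mol lower, in electronic energy in the gas phase. The other single point differs in both functional and basis set: with B3LYP-D3(BJ)/def2-SVP as the reference, ωB97X-D/def2-TZVP//B3LYP-D3(BJ)/def2-SVP gives a barrier, counted from the separated molecules, that is 7.1 kcal/mol higher, in electronic energy in the gas phase. As for the barriers themselves, the barrier in electronic energy above the separated molecules in the gas phase, always with the saddle point and the minima on both sides as optimised at B3LYP-D3(BJ)/def2-SVP, comes to 7.3 kcal/mol at B3LYP-D3(BJ)/def2-SVP, 5.2 kcal/mol at B3LYP-D3(BJ)/6-31G(d) and 14.4 kcal/mol at ωB97X-D/def2-TZVP.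

The last question concerns the energy between the two sides of the reaction. For the step as drawn, the calculation arrives at a -90.6 kcal/mol reaction energy at B3LYP-D3(BJ)/def2-SVP in the gas phase, in electronic energy, between the separate, relaxed molecules of the two sides. Next comes a -94.6 kcal/mol reaction energy at B3LYP-D3(BJ)/6-31G(d)//B3LYP-D3(BJ)/def2-SVP in the gas phase, in electronic energy, between the separate, relaxed molecules of the two sides. The remaining single point yields a -91.1 kcal/mol reaction energy at ωB97X-D/def2-TZVP//B3LYP-D3(BJ)/def2-SVP in the gas phase, in electronic energy, between the separate, relaxed molecules of the two sides.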